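I start with what sits on the reacting atoms. The diene is `N#C/[CH:4]=[CH:7]/[CH:9]=[CH2:8]`. C4 carries a cyano group. C8 is a plain methylene end. C7 and C9 are the inner carbons, each with one hydrogen. The other molecule is `CO/[CH:6]=[CH:5]/C#N`. C6 carries a methoxy group. C5 carries a cyano group. The product is `CO[C@H:6]1[CH2:8][CH:9]=[CH:7][C@@H:4](C#N)[C@@H:5]1C#N`, a six-membered carbocycle as drawn.

Now the bonds. C8-C6 forms. C4-C5 forms. That joins the methylene end to the methoxy carbon and puts the two cyano-bearing carbons next to each other. C8-C9 drops to a single bond. C7-C4 drops to a single bond. C6-C5 drops to a single bond. C9-C7 rises to a double bond. I commit to that bookkeeping: two new bonds, one step.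

At the saddle point the reacting atoms form a ring of six atoms, and the approach is exo. The saddle point and the minima on both sides were optimised at B3LYP-D3(BJ)/def2-SVP; every other level is a single point on those structures.

What is open? How high is the barrier at the geometry's own level? What does each other level make of the same saddle point? By how much does each differ from the starting value?

I need a convention before any energy: barriers are counted from the separated molecules; unless something else is named they are given in electronic energy, in the gas phase, at B3LYP-D3(BJ)/def2-SVP.

Barriers come now, going through the levels by name. The optimisation level yields a barrier in electronic energy above the separated molecules at B3LYP-D3(BJ)/def2-SVP in the gas phase that comes to 21.3 kcal/mol. Swapping only the basis set, I find a barrier in electronic energy above the separated molecules at B3LYP-D3(BJ)/6-31G(d)//B3LYP-D3(BJ)/def2-SVP in the gas phase that comes to 20.8 kcal/mol. Next level in line, and the calculation gives a barrier in electronic energy above the separated molecules at PBE0-D3(BJ)/def2-SVP//B3LYP-D3(BJ)/def2-SVP in the gas phase that comes to 18.9 kcal/mol. Then comes a barrier in electronic energy above the separated molecules at ωB97X-D/def2-SVP//B3LYP-D3(BJ)/def2-SVP in the gas phase that comes to 24.7 kcal/mol. Its partner with the other basis set returns a barrier in electronic energy above the separated molecules at ωB97X-D/6-311+G(d,p)//B3LYP-D3(BJ)/def2-SVP in the gas phase that comes to 26.3 kcal/mol. The final entry is a barrier in electronic energy above the separated molecules at ωB97M-V/def2-TZVP//B3LYP-D3(BJ)/def2-SVP in the gas phase that comes to 27.1 kcal/mol.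

Reaction energies get their own pass, same order. The computed value is a -30.3 kcal/mol reaction energy in electronic energy between the separate, relaxed molecules of the two sides at B3LYP-D3(BJ)/def2-SVP in the gas phase. Beside it stands a -29.9 kcal/mol reaction energy in electronic energy between the separate, relaxed molecules of the two sides at B3LYP-D3(BJ)/6-31G(d)//B3LYP-D3(BJ)/def2-SVP in the gas phase. After that I have a -39.8 kcal/mol reaction energy in electronic energy between the separate, relaxed molecules of the two sides at PBE0-D3(BJ)/def2-SVP//B3LYP-D3(BJ)/def2-SVP in the gas phase. Then I note a -38.6 kcal/mol reaction energy in electronic energy between the separate, relaxed molecules of the two sides at ωB97X-D/def2-SVP//B3LYP-D3(BJ)/def2-SVP in the gas phase. The next single point has a -34.2 kcal/mol reaction energy in electronic energy between the separate, relaxed molecules of the two sides at ωB97X-D/6-311+G(d,p)//B3LYP-D3(BJ)/def2-SVP in the gas phase. The row closes with a -34.9 kcal/mol reaction energy in electronic energy between the separate, relaxed molecules of the two sides at ωB97M-V/def2-TZVP//B3LYP-D3(BJ)/def2-SVP in the gas phase.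

Now the shifts against the geometry's own level, again in that order. Going from B3LYP-D3(BJ)/def2-SVP to B3LYP-D3(BJ)/6-31G(d)//B3LYP-D3(BJ)/def2-SVP, in electronic energy in the gas phase, moves the barrier, counted from the separated molecules, by 0.5 kcal/mol, which counts as about the same. Going from B3LYP-D3(BJ)/def2-SVP to PBE0-D3(BJ)/def2-SVP//B3LYP-D3(BJ)/def2-SVP, in electronic energy in the gas phase, lowers the barrier, counted from the separated molecules, by 2.4 kcal/mol. Going from B3LYP-D3(BJ)/def2-SVP to ωB97X-D/def2-SVP//B3LYP-D3(BJ)/def2-SVP, in electronic energy in the gas phase, raises the barrier, counted from the separated molecules, by 3.4 kcal/mol. Going from B3LYP-D3(BJ)/def2-SVP to ωB97X-D/6-311+G(d,p)//B3LYP-D3(BJ)/def2-SVP, in electronic energy in the gas phase, raises the barrier, counted from the separated molecules, by 5.0 kcal/mol. Going from B3LYP-D3(BJ)/def2-SVP to ωB97M-V/def2-TZVP//B3LYP-D3(BJ)/def2-SVP, in electronic energy in the gas phase, raises the barrier, counted from the separated molecules, by 5.8 kcal/mol.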